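Question: for the shift of the aminooxy group in `N[O:8][C:6](=O)[N:3]=[C:5](N)N`, how high is the barrier at each of the levels applied to the optimised structures, and by how much does the number move against the level of the geometry?

Answer. The structures as drawn give the step. O8 carries an amino group and is bonded to C6. C6 bears a carbonyl oxygen and is bonded to N3. N3 is doubly bonded to C5, and C5 carries two amino groups. In the product `N[O:8][C:5](N)(N)[N:3]=[C:6]=O` the aminooxy oxygen sits on C5 beside the two amino groups, and N3 is now part of a cumulated unit with C6 and the carbonyl oxygen. So C5-O8 forms and C6-O8 breaks. C5-N3 drops to a single bond, and C6-N3 rises to a double bond. The atoms O8, C6, N3 and C5 are the reacting atoms, and at the saddle point they form a ring of four atoms. The whole step is `N[O:8][C:6](=O)[N:3]=[C:5](N)N>>N[O:8][C:5](N)(N)[N:3]=[C:6]=O`.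

The saddle point and the minima on both sides were optimised at B3LYP-D3(BJ)/def2-SVP in the gas phase; every other level is a single point on those structures. A word on conventions comes next: what follows is electronic energy at B3LYP-D3(BJ)/def2-SVP in the gas phase wherever nothing else is named, with each barrier counted from the minimum at the reactant end of the path.

How high is the climb at the geometry's own level? The calculation gives a barrier in electronic energy above the minimum at the reactant end of the path at B3LYP-D3(BJ)/def2-SVP in the gas phase that comes to 38.0 kcal/mol. What does the same treatment give once the dispersion term is left out? The answer is a barrier in electronic energy above the minimum at the reactant end of the path at B3LYP/def2-SVP//B3LYP-D3(BJ)/def2-SVP in the gas phase that comes to 39.2 kcal/mol. Next in the series of levels, the calculation gives a barrier in electronic energy above the minimum at the reactant end of the path at M06-2X/def2-TZVP//B3LYP-D3(BJ)/def2-SVP in the gas phase that comes to 42.7 kcal/mol. The final level of the series yields a barrier in electronic energy above the minimum at the reactant end of the path at ωB97M-V/def2-TZVP//B3LYP-D3(BJ)/def2-SVP in the gas phase that comes to 39.1 kcal/mol.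

Where does the product end of the path lie? At the geometry's own level the calculation gives a 19.3 kcal/mol reaction energy in electronic energy between the minima at the two ends of the path at B3LYP-D3(BJ)/def2-SVP in the gas phase. The remaining B3LYP value is a 19.8 kcal/mol reaction energy in electronic energy between the minima at the two ends of the path at B3LYP/def2-SVP//B3LYP-D3(BJ)/def2-SVP in the gas phase. Then come a 16.1 kcal/mol reaction energy in electronic energy between the minima at the two ends of the path at M06-2X/def2-TZVP//B3LYP-D3(BJ)/def2-SVP in the gas phase and a 15.6 kcal/mol reaction energy in electronic energy between the minima at the two ends of the path at ωB97M-V/def2-TZVP//B3LYP-D3(BJ)/def2-SVP in the gas phase.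

Now the shifts of the barrier, in the same order of levels. According to the calculation, at B3LYP-D3(BJ)/def2-SVP, in electronic energy, the D3(BJ) dispersion term lowers the barrier, counted from the minimum at the reactant end of the path, by 1.3 kcal/mol. For the next level, in electronic energy in the gas phase, the change from B3LYP-D3(BJ)/def2-SVP to M06-2X/def2-TZVP//B3LYP-D3(BJ)/def2-SVP raises the barrier, counted from the minimum at the reactant end of the path, by 4.8 kcal/mol. For the final one, in electronic energy in the gas phase, the change from B3LYP-D3(BJ)/def2-SVP to ωB97M-V/def2-TZVP//B3LYP-D3(BJ)/def2-SVP raises the barrier, counted from the minimum at the reactant end of the path, by 1.2 kcal/mol.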